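Let us look at the left side of `c1coc(C/[C:3](=[O+:1]/[O-:6])[CH2:7]c2ncco2)n1>>c1coc(C/[C:3]([O:1][OH:6])=[CH:7]/c2ncco2)n1`. C3 carries O1, and O1 carries the end oxygen O6; O1 has the formal plus charge and O6 the formal minus. C3 also holds two methylene groups, and each bears a five-membered ring with one nitrogen and one oxygen in it. One of these methylene carbons is C7, and it holds H7. The step drawn here, read from left to right, is a 1,4-shift of a hydrogen from the syn alkyl group of a carbonyl oxide to its end oxygen. Reading across the arrow, H7-O6 forms, H7-C7 breaks, C7-C3 gains double-bond character and C3-O1 drops to a single bond.

How high is the barrier to this shift? And how many numbers can one saddle point carry? What follows is electronic energy at ωB97M-V/def2-TZVP on geometries from B3LYP-D3(BJ)/def2-SVP in the gas phase wherever nothing else is named, with each barrier counted from the reactant at its lowest located minimum. For this shift the calculation gives a barrier of 20.4 kcal/mol in electronic energy above the reactant at its lowest located minimum at ωB97M-V/def2-TZVP//B3LYP-D3(BJ)/def2-SVP in the gas phase.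

Now we walk through the kinds of energy. Zero-point energy comes in with a barrier of 17.7 kcal/mol in electronic energy with zero-point energy above the reactant at its lowest located minimum at ωB97M-V/def2-TZVP//B3LYP-D3(BJ)/def2-SVP in the gas phase. Enthalpy brings a barrier of 17.5 kcal/mol in enthalpy above the reactant at its lowest located minimum at ωB97M-V/def2-TZVP//B3LYP-D3(BJ)/def2-SVP in the gas phase. Free energy brings a barrier of 17.1 kcal/mol in free energy (harmonic, 1 atm) above the reactant at its lowest located minimum at ωB97M-V/def2-TZVP//B3LYP-D3(BJ)/def2-SVP in the gas phase. The treatment of low modes after Grimme places each vibration's entropy between that of a harmonic oscillator and that of a free rotor, the softer vibration lying the closer to the rotor, while zero-point energy and enthalpy stay harmonic. With that treatment we reach a barrier of 17.6 kcal/mol in free energy (low modes after Grimme, 1 atm) above the reactant at its lowest located minimum at ωB97M-V/def2-TZVP//B3LYP-D3(BJ)/def2-SVP in the gas phase. The standard state is the next choice, and we write a barrier of 17.6 kcal/mol in free energy (low modes after Grimme, 1 M) above the reactant at its lowest located minimum at ωB97M-V/def2-TZVP//B3LYP-D3(BJ)/def2-SVP in the gas phase, beside a barrier of 17.1 kcal/mol in free energy (harmonic, 1 M) above the reactant at its lowest located minimum at ωB97M-V/def2-TZVP//B3LYP-D3(BJ)/def2-SVP in the gas phase.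

Next we keep the geometries and change the level. The barrier in electronic energy above the reactant at its lowest located minimum in the gas phase, always with the saddle point and the minima on both sides as optimised at B3LYP-D3(BJ)/def2-SVP, comes to 20.1 kcal/mol at B3LYP-D3(BJ)/def2-SVP, 22.5 kcal/mol at B3LYP-D3(BJ)/6-31G(d), 22.0 kcal/mol at M06-2X/6-311+G(d,p), 18.7 kcal/mol at PBE0-D3(BJ)/def2-SVP and 20.4 kcal/mol at ωB97M-V/def2-TZVP. Taking the levels in turn, set against B3LYP-D3(BJ)/def2-SVP, B3LYP-D3(BJ)/6-31G(d)//B3LYP-D3(BJ)/def2-SVP raises the barrier, counted from the reactant at its lowest located minimum, by 2.4 kcal/mol, both in electronic energy in the gas phase. Next, set against B3LYP-D3(BJ)/def2-SVP, M06-2X/6-311+G(d,p)//B3LYP-D3(BJ)/def2-SVP raises the barrier, counted from the reactant at its lowest located minimum, by 1.9 kcal/mol, both in electronic energy in the gas phase. Then, set against B3LYP-D3(BJ)/def2-SVP, PBE0-D3(BJ)/def2-SVP//B3LYP-D3(BJ)/def2-SVP lowers the barrier, counted from the reactant at its lowest located minimum, by 1.4 kcal/mol, both in electronic energy in the gas phase.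

What happens when we surround the molecule with a continuum? Going from the gas phase to a conductor-like polarizable continuum model of acetonitrile at B3LYP-D3(BJ)/def2-SVP, in electronic energy, moves the barrier, counted from the reactant at its lowest located minimum, by 0.2 kcal/mol, which counts as about the same, and going from the gas phase to the SMD (solvation model based on density) continuum model of acetonitrile at B3LYP-D3(BJ)/def2-SVP, in electronic energy, moves the barrier, counted from the reactant at its lowest located minimum, by 0.3 kcal/mol, which counts as about the same. Two further surroundings remain: going from the gas phase to a conductor-like polarizable continuum model of toluene at B3LYP-D3(BJ)/def2-SVP, in electronic energy, moves the barrier, counted from the reactant at its lowest located minimum, by 0.2 kcal/mol, which counts as about the same, and going from the gas phase to the SMD (solvation model based on density) continuum model of toluene at B3LYP-D3(BJ)/def2-SVP, in electronic energy, moves the barrier, counted from the reactant at its lowest located minimum, by 0.3 kcal/mol, which counts as about the same.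

Where does the step lead? The step shows a reaction energy in electronic energy between the minima at the two ends of the path at B3LYP-D3(BJ)/def2-SVP in the gas phase that comes to -16.1 kcal/mol. The same step shows a reaction energy in electronic energy between the minima at the two ends of the path at ωB97M-V/def2-TZVP//B3LYP-D3(BJ)/def2-SVP in the gas phase that comes to -18.2 kcal/mol.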